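`C[N+:8](C)([CH2:5][CH:3]=[CH2:6])[CH-:2][c:7]1cc(F)cc(F)c1>>C[N:8](C)[C@H:2]([CH2:6][CH:3]=[CH2:5])[c:7]1cc(F)cc(F)c1`

`C[N+:8](C)([CH2:5][CH:3]=[CH2:6])[CH-:2][c:7]1c(F)c(F)c(F)c(F)c1F>>C[N:8](C)[C@@H:2]([CH2:6][CH:3]=[CH2:5])[c:7]1c(F)c(F)c(F)c(F)c1F`

Each of the two reactions drawn here, read from left to right, is a [2,3]-sigmatropic rearrangement of an allylic sulfonium or ammonium ylide.

Both reactions start from the same core. Nitrogen N8 carries two methyl groups, an allyl group and the carbon C2, which bears one hydrogen and an aryl ring; N8 has a formal positive charge and C2 a formal negative charge. The allyl group runs from C5, the methylene bonded to N8, through C3 to the terminal carbon C6, with a double bond between C3 and C6. In the 3,5-difluorophenyl member and the pentafluorophenyl member alike, C6-C2 forms and C5-N8 breaks, C6-C3 drops to a single bond and C3-C5 rises to a double bond.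

The one group that is changed is the aryl ring on C2, joined through its ring atom C7. It therefore stands directly on an atom that gains a bond. In the 3,5-difluorophenyl member the ring carries two fluorine atoms, at the two positions meta to C7, and three hydrogens; in the pentafluorophenyl member all five ring carbons other than C7 carry fluorine.

Each product is a neutral tertiary amine. N8 keeps its two methyl groups and is bonded to C2, a stereocentre that carries the hydrogen, the aryl ring and C6. The chain on C2 runs through C6 and C3 to the terminal methylene C5.

Both media use one set of geometries, optimised in the gas phase; a barrier means, for both members, the height above the reactant at its lowest located minimum; gaps of 1.0 kcal/mol or less are left uncalled; all barriers here are electronic energies from one level, B3LYP-D3(BJ)/def2-SVP.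

The 3,5-difluorophenyl member's barrier stands at 1.3 kcal/mol and the pentafluorophenyl member's at 2.3 kcal/mol in the gas phase: 1.0 kcal/mol apart, and so too close to call.

In a conductor-like polarizable continuum model of toluene, the 3,5-difluorophenyl member has a barrier of 2.9 kcal/mol and the pentafluorophenyl member one of 4.2 kcal/mol: the 3,5-difluorophenyl member has the lower barrier, by 1.3 kcal/mol.

The barriers move by +1.6 kcal/mol for the 3,5-difluorophenyl member and by +1.9 kcal/mol for the pentafluorophenyl member between the gas phase and the conductor-like model of toluene; with its sign, as the pentafluorophenyl member's barrier less the 3,5-difluorophenyl member's, the gap reads +1.0 kcal/mol and then +1.3 kcal/mol: a move of 0.3 kcal/mol.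

With 30 pairs of 38 reactions of this class counted, the same change of medium moves a barrier by 0.4 kcal/mol in the median and a pair's gap by 0.3 kcal/mol, sizes without sign; eight of ten gaps move by 1.1 kcal/mol or less; the order that is called in the gas phase, in 15 pairs, stands in the conductor-like model of toluene in 13, is turned round in none and is too close to call in 2; this pair is among those counted.

Turning to a further pair of the class, the gap in the gas phase stands for the gap in the conductor-like model of toluene, give or take 1.1 kcal/mol in eight cases of ten; a barrier by itself moves by 0.4 kcal/mol in the median, more than a gap (0.3 kcal/mol) but less than twice as far; the 1.1 kcal/mol comes from the spread of the gaps' moves and says nothing of the error of the continuum model.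

Worked on this pair: a move of 0.3 kcal/mol, within the allowance of 1.1 kcal/mol; the order of the two is too close to call in the gas phase and called in the conductor-like model of toluene, with the 3,5-difluorophenyl member the lower.

How often such an estimate holds was counted on some computed cases of the class; for further cases it may hold less often.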